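A: Here is the step as drawn: `C1(=O)CCCC(/[CH:7]=[CH:9]/C(c2ccccc2)=O)=C1.[CH:5]1C[CH:6]=[CH:4][CH:3]=1.FC(F)(c1cc(NC(=S)NC2CCCCC2)cc(C(F)(F)F)c1)F>>[C@@H:6]12C[C@@H:5]([CH:3]=[CH:4]1)[C@H:7](C1=CC(CCC1)=O)[C@H:9]2C(=O)c1ccccc1.C1(CCCCC1)NC(Nc1cc(cc(c1)C(F)(F)F)C(F)(F)F)=S`.

B: What kind of step is it?

A: Read left to right, the step is a Diels-Alder reaction of an unsaturated carbonyl compound with a thiourea beside it.

B: What can we read off the structures?

A: C7 carries the cyclohexenone ring and C9 carries the benzoyl group. C5 and C6 are the ends of the diene in the cyclopentadiene. C7-C5 forms and C9-C6 forms. C7-C9 falls to a single bond, as do C5-C3 and C4-C6, and C3-C4 becomes double. The aryl cyclohexyl thiourea stands unchanged on both sides.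

B: What did the forecast make of that?

A: The forecaster saw the structures, the bonds that change, the method and what was asked, but no number. The forecaster reasoned that the benzoyl group on C9 would make C7 electrophilic, as the position beta to a carbonyl. The forecaster argued that the cyclohexenone unit would pull on C9 only through a longer conjugated chain. The direct beta relationship should outweigh that vinylogous one.

B: And for the two new bonds?

A: The forecaster expected C5 to attack C7 first, with charge building on the benzoyl side. The transition state should be clearly asynchronous, with C7-C5 the short contact and C9-C6 the long one.

B: What about the height of the barrier?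

A: The forecaster judged cyclopentadiene a reactive diene and the substrate an activated enone. The thiourea on a carbonyl oxygen should bring the barrier down. The substituent on C7 should add some cost back, and a stacked reactant pair should also raise the apparent barrier.

B: Now the calculation. How high is it?

A: Both energies and geometries were produced by the neural network potential OrbMol v2. The potential imitates ωB97M-V/def2-TZVPD. A small network trained on like steps at the potential's target DFT level corrected geometries and energies alike. Barriers count from the minimum on the reactant side, in gas-phase electronic energy; at the reactant end the molecules lie together as one complex. Overall the step carries a -20.1 kcal/mol reaction energy between the path's two minima, with the products still together as one complex. The climb comes out as a 17.4 kcal/mol barrier. The blind forecast of 13.0 kcal/mol for the barrier ended up 4.4 kcal/mol too low. The barrier is counted from one arrangement and conformer of the partners, and a lower one may exist.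

B: What do the bonds drawn double in the reactants look like at the transition state?

A: GFN2-xTB gave the bond orders, of Wiberg's kind. The transition state has a bond order of 1.38 for C7-C9. The diene carbons show a bond order of 1.40 for C5-C3, a bond order of 1.40 for C3-C4 and a bond order of 1.50 for C4-C6.

B: And the two forming bonds?

A: In the transition state C7-C5 carries a bond order of 0.39 for C7-C5 at a C7-C5 distance of 2.06 Å at the saddle. The guess of 2.05 Å for C7-C5 proved 0.01 Å too short. The partner bond C9-C6 carries a bond order of 0.22 for C9-C6 at a C9-C6 distance of 2.38 Å at the transition state. The guess of 2.75 Å for C9-C6 lay 0.37 Å too long. Not drawn is a hydrogen bond at all three points, from a hydrogen on nitrogen of the aryl cyclohexyl thiourea to a carbonyl oxygen (two bonds from C9). Not drawn is a hydrogen bond at all three points, from another hydrogen on nitrogen of the aryl cyclohexyl thiourea to a carbonyl oxygen (two bonds from C9). The carbonyl group on the alkene lies under the diene (endo), and the other approach is not told here.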